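The one bond that has to be made in `CC[C:1](/[CH:5]=[N:9]/c1ccc(C#N)cc1)=[N+:7]=[N-:2]>>CC[c:1]1[cH:5][n:9](-c2ccc(C#N)cc2)[n:2][n:7]1` is N9-N2, and the drawing marks no bond as broken. The step drawn here, read from left to right, is a ring closure of an alpha-diazoimine to a 1,2,3-triazole. The reactant `CC[C:1](/[CH:5]=[N:9]/c1ccc(C#N)cc1)=[N+:7]=[N-:2]` holds a chain of five heavy atoms, with N2 at one end and N9 at the other. The diazo group occupies one end of this chain: N2 is its terminal nitrogen and carries a formal negative charge, while N7, the central nitrogen, carries a formal positive charge and has a double bond to C1. C1 bears an ethyl group and is joined to C5 by a single bond. C5 bears one hydrogen and has a double bond to N9, the imine nitrogen. N9 bears a phenyl ring with a cyano group in the para position. The new bond N9-N2 joins the two ends of the chain and closes a five-membered ring of C1, C5, N9, N2 and N7 in the product `CC[c:1]1[cH:5][n:9](-c2ccc(C#N)cc2)[n:2][n:7]1`. In this ring N9-C5 and C1-N7 drop to single bonds and C1-C5 gains double-bond character. N9 now bears C5, N2 and the phenyl ring, and N2 and N7 carry no formal charge.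
Both barriers start from the minimum at the reactant end of the path; B3LYP-D3(BJ)/def2-SVP, gas phase, is the level of geometries, harmonic frequencies and energies alike; in this class one molecule passes through the saddle point. Vibrations keep half a quantum each even at absolute zero: the zero-point energy; its change on the way to the saddle point goes into the barrier. A barrier of 6.9 kcal/mol with zero-point energy stands beside this step's electronic barrier of 7.2 kcal/mol: the correction is -0.3 kcal/mol. Among 39 steps of this class the correction runs from -0.3 kcal/mol to -0.1 kcal/mol in four cases of five, with -0.2 kcal/mol as its median; the step told here lies at the lower end of that range. With 0.2 kcal/mol taken off, the electronic barrier met the barrier with zero-point energy within 0.1 kcal/mol in at least four of five counted steps; the same serves for a further step of the class. Applied here the rule yields 7.0 kcal/mol, the calculation 6.9 kcal/mol; that leaves 0.1 kcal/mol, which is inside the margin.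

How often such an estimate holds was counted on some computed cases of the class; for further cases it may hold less often.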